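`CC[S@:8](=O)[O:9][CH2:2][C:6]#[C:3]c1ccc(OC)cc1`

The propargylic methylene C2 of `CC[S@:8](=O)[O:9][CH2:2][C:6]#[C:3]c1ccc(OC)cc1` carries the sulfinate oxygen O9 on one side and the alkyne carbon C6 on the other. The other alkyne carbon, C3, bears a para-methoxyphenyl group, and O9 leads on to the sulfur S8, which holds an ethyl group and an oxo oxygen. The drawn product `CC[S@:8](=O)(=[O:9])[C:3](c1ccc(OC)cc1)=[C:6]=[CH2:2]` has S8 on C3, with the ethyl group in place and two oxo oxygens on sulfur; the para-methoxyphenyl group stays on C3, and C2 is the terminal methylene of an allene. As drawn, from left to right, this step is a [2,3] rearrangement of a propargyl sulfinate to an allenyl sulfone. C3-S8 forms and C2-O9 breaks. C6-C2 rises to a double bond, O9-S8 rises to a double bond, and C3-C6 goes from a triple to a double bond. The reacting atoms form a ring of five atoms at the saddle point: S8, O9, C2, C6 and C3.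

That saddle point and the minima on both sides were optimised at B3LYP-D3(BJ)/def2-SVP, and each other level named below is a single point on those geometries. How high does the saddle point lie above the reactant at that level? How far does the number differ at other levels, and what does the reaction energy come to at each? Throughout, barriers are counted from the reactant at its lowest located minimum; unless something else is named they are given in electronic energy, in the gas phase, at B3LYP-D3(BJ)/def2-SVP. Going through the other levels one by one, in electronic energy in the gas phase, the change from B3LYP-D3(BJ)/def2-SVP to B3LYP/6-31G(d)//B3LYP-D3(BJ)/def2-SVP moves the barrier, counted from the reactant at its lowest located minimum, by 0.3 kcal/mol, which counts as about the same. At B3LYP-D3(BJ)/def2-SVP, in electronic energy, the D3(BJ) dispersion term lowers the barrier, counted from the reactant at its lowest located minimum, by 2.8 kcal/mol. Next, in electronic energy in the gas phase, the change from B3LYP-D3(BJ)/def2-SVP to M06-2X/def2-TZVP//B3LYP-D3(BJ)/def2-SVP raises the barrier, counted from the reactant at its lowest located minimum, by 3.5 kcal/mol. Then, in electronic energy in the gas phase, the change from B3LYP-D3(BJ)/def2-SVP to ωB97M-V/def2-TZVP//B3LYP-D3(BJ)/def2-SVP moves the barrier, counted from the reactant at its lowest located minimum, by 0.8 kcal/mol, which counts as about the same. As for the height of the saddle point itself, the barrier in electronic energy above the reactant at its lowest located minimum in the gas phase, always with the saddle point and the minima on both sides as optimised at B3LYP-D3(BJ)/def2-SVP, comes to 34.0 kcal/mol at B3LYP-D3(BJ)/def2-SVP, 34.3 kcal/mol at B3LYP/6-31G(d), 36.8 kcal/mol at B3LYP/def2-SVP, 37.5 kcal/mol at M06-2X/def2-TZVP and 34.8 kcal/mol at ωB97M-V/def2-TZVP.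

Now the reaction energies. From `CC[S@](=O)OCC#Cc1ccc(OC)cc1` to `C=C=C(c1ccc(OC)cc1)S(=O)(=O)CC`, the calculation arrives at a reaction energy of 0.9 kcal/mol in electronic energy between the separate, relaxed molecules of the two sides at B3LYP-D3(BJ)/def2-SVP in the gas phase. Two of the single points give a reaction energy of 1.2 kcal/mol in electronic energy between the separate, relaxed molecules of the two sides at B3LYP/6-31G(d)//B3LYP-D3(BJ)/def2-SVP in the gas phase and a reaction energy of 5.2 kcal/mol in electronic energy between the separate, relaxed molecules of the two sides at B3LYP/def2-SVP//B3LYP-D3(BJ)/def2-SVP in the gas phase. The other two give a reaction energy of -7.5 kcal/mol in electronic energy between the separate, relaxed molecules of the two sides at M06-2X/def2-TZVP//B3LYP-D3(BJ)/def2-SVP in the gas phase and a reaction energy of -11.2 kcal/mol in electronic energy between the separate, relaxed molecules of the two sides at ωB97M-V/def2-TZVP//B3LYP-D3(BJ)/def2-SVP in the gas phase.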